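Notes on one swap. As drawn: `[CH:3]#[N+:4][NH-:2].CC(=O)c1ccc([C:5]#[CH:8])cc1>>CC(=O)c1ccc(-[c:5]2[cH:3][n:4][nH:2][cH:8]2)cc1`. The alkyne carbon bearing the aryl group is C5, the terminal one is C8, and the partner `[CH:3]#[N+:4][NH-:2]` brings C3 and N2 at its two ends, with N4 between them. C3-C5 forms and N2-C8 forms, closing the five-membered ring of `CC(=O)c1ccc(-[c:5]2[cH:3][n:4][nH:2][cH:8]2)cc1`. The second reaction uses the same partner, but the alkyne is `[CH:8]#[C:5]c1c(F)c(F)c(F)c(F)c1F` and the product is `Fc1c(F)c(F)c(-[c:5]2[cH:3][n:4][nH:2][cH:8]2)c(F)c1F`. The one thing changed is the group on C5: 4-acetylphenyl in one member, pentafluorophenyl in the other. That group sits directly on an atom that gains a bond. In the 4-acetylphenyl group the acetyl stands para, across the ring from the carbon bound to C5. In the pentafluorophenyl group every other ring position carries fluorine, and two of those fluorines are ortho, next to the carbon bound to C5.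

From the structures, the forecaster reasoned that the barrier would depend mainly on how low the alkyne's empty orbital would sit and how well the aryl group could take up charge on C5. It expected the acetyl group to lower that orbital through the ring. The forecaster expected all five fluorines to withdraw through the sigma framework and to handle charge at C5 very effectively. The two ortho fluorines should bring a small repulsive cost. The forecaster judged that the pull of the fluorines would outweigh that cost. The forecaster expected the pentafluorophenyl alkyne to have the lower barrier, and it guessed a figure for the gap.

Energies are given in electronic energy at ωB97M-V/def2-TZVP//B3LYP-D3(BJ)/def2-SVP in the gas phase and a barrier is counted from the separated molecules, unless something else is named. The blind forecast that the pentafluorophenyl member would have the lower barrier holds: the barrier in electronic energy above the separated molecules at ωB97M-V/def2-TZVP//B3LYP-D3(BJ)/def2-SVP in the gas phase for the 4-acetylphenyl member, 9.3 kcal/mol, is higher than that for the pentafluorophenyl member, 8.0 kcal/mol. On the size of the gap, the blind forecast of 1.5 kcal/mol for the gap by which the pentafluorophenyl member would lie below the other, both barriers taken in electronic energy above the separated molecules at ωB97M-V/def2-TZVP//B3LYP-D3(BJ)/def2-SVP in the gas phase, came out 0.2 kcal/mol too large, which counts as a hit. The calculation has it that the barrier in electronic energy above the separated molecules at ωB97M-V/def2-TZVP//B3LYP-D3(BJ)/def2-SVP in the gas phase of the 4-acetylphenyl member lies 1.3 kcal/mol above that of the pentafluorophenyl member.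

Now each transition state. By bond order is meant the Wiberg bond order in the IAO basis, by charge the IAO charge, at B3LYP-D3(BJ)/def2-SVP. The changed group stands on C5. The bonds to ask about are C3-C5, then N2-C8. The two members are about the same in the share of its change in bond order that C3-C5 has made, the share of its change in bond order that N2-C8 has made, the charge on C3, the charge on N2 and the charge on C5, all at the transition state. Bond by bond, N2-C8 and C3-C5 are about equally far along at the transition state of the pentafluorophenyl member. Along the path, the transition state is early in both members.

C8 carries the hydrogen at the end of the triple bond. The computed charge there comes to -0.19 e on C8 at the transition state of the 4-acetylphenyl member and -0.17 e on C8 at the transition state of the pentafluorophenyl member.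

At the product end, the reaction energy in electronic energy between the separate, relaxed molecules of the two sides at ωB97M-V/def2-TZVP//B3LYP-D3(BJ)/def2-SVP in the gas phase for the pentafluorophenyl member, -113.3 kcal/mol, is lower than that for the 4-acetylphenyl member, -111.0 kcal/mol. Finally, the barrier in electronic energy above the separated molecules at B3LYP-D3(BJ)/def2-SVP in the gas phase for the 4-acetylphenyl member, 6.8 kcal/mol, is higher than that for the pentafluorophenyl member, 5.2 kcal/mol.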